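`COC(=O)[CH:2]=[N+:5]=[N-:7].CCO[C:3]#[CH:6]>>CCO[C:3]1=[CH:6][C@@H:2](C(=O)OC)[N:5]=[N:7]1`

`COC(=O)[CH:2]=[N+:5]=[N-:7].CO[C:3]#[CH:6]>>COC(=O)[C@H:2]1[N:5]=[N:7][C:3](OC)=[CH:6]1`

Taken from left to right as drawn, each of the two reactions is a 1,3-dipolar cycloaddition of a diazo compound to an alkyne.

The ethoxy member and the methoxy member differ in one group, the one on C3: an ethoxy group in the ethoxy member, a methoxy group in the methoxy member. On the left-hand side of each reaction stand two molecules. One is the same diazo compound in both members, with a methyl ester group and a hydrogen on C2 and the chain C2, N5, N7, which carries a formal positive charge on N5 and a formal negative charge on N7. The other is an alkyne, with C3 triply bonded to C6 and a hydrogen on C6. On the right-hand side stands one molecule with a five-membered ring of C2, N5, N7, C3 and C6. Two bonds form in both members: C2-C6 and N7-C3. C2-N5, double on the left-hand side, drops to a single bond, the triple bond C6-C3 is a double bond on the right-hand side, and the two formal charges are gone. The changed group is bonded through its oxygen to C3, an atom whose bonds change. On the left-hand side it sits at one end of the triple bond, on the right-hand side on the ring carbon that holds the new bond to N7.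

Lower means more negative or less positive, and a lower member is named only where the two differ by more than 1.0 kcal/mol; right-hand side less left-hand side, taken between the separate, relaxed molecules of the two sides: that is either member's reaction energy; the same structures, those optimised at B3LYP-D3(BJ)/def2-SVP, are used at both levels; what is compared throughout is the electronic reaction energy in the gas phase.

At B3LYP-D3(BJ)/def2-SVP the reaction energy of the ethoxy member is -54.7 kcal/mol and that of the methoxy member -55.1 kcal/mol: too close to call, the difference being 0.4 kcal/mol.

At B3LYP-D3(BJ)/def2-TZVP, -48.8 kcal/mol is computed as the reaction energy of the ethoxy member, -49.9 kcal/mol as that of the methoxy member; the difference comes to 1.1 kcal/mol, and the lower value belongs to the methoxy member.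

On paper, the methoxy member's reaction forwards and the ethoxy member's backwards add up to an exchange, whose energy is the methoxy member's reaction energy less the ethoxy member's.

As the level changes, the ethoxy member's reaction energy shifts by +5.9 kcal/mol, the methoxy member's by +5.2 kcal/mol; that takes the difference from -0.4 kcal/mol to -1.1 kcal/mol: a change of 0.7 kcal/mol.

The count for this class covers 566 pairs built from 491 reactions: signs aside, the median is 5.3 kcal/mol for a reaction energy's shift and 0.6 kcal/mol for a difference's change, and 1.2 kcal/mol bounds the change in eight pairs out of ten; 448 pairs can be ranked at B3LYP-D3(BJ)/def2-SVP, and at B3LYP-D3(BJ)/def2-TZVP the ranking is unchanged in 390, reversed in 3 and lost, as too close, in 55; the pairs counted for the class include this pair.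

If a pair is a new one of this class, the difference at B3LYP-D3(BJ)/def2-TZVP can be put equal to the one at B3LYP-D3(BJ)/def2-SVP, a rule that is off by 1.2 kcal/mol or less eight times out of ten; the ranking is kept in 390 of 448 ranked pairs; single reaction energies are shifted at least twice as much, 5.3 kcal/mol against 0.6 kcal/mol in the median; the counts compare one setting with the other and give no verdict on either level.

For this pair the rule is off by 0.7 kcal/mol, a miss within the 1.2 kcal/mol that covers eight pairs in ten; no ranking can be given at B3LYP-D3(BJ)/def2-SVP; at B3LYP-D3(BJ)/def2-TZVP the methoxy member is the lower.

How often such an estimate holds was counted on some computed cases of the class; for further cases it may hold less often.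

B3LYP-D3(BJ)/def2-TZVP puts the reaction energies too high: on the same geometries ωB97M-V/def2-TZVP gives -57.1 kcal/mol for the ethoxy member and -58.5 kcal/mol for the methoxy member.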